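In `COC(=O)C[C:7]#[N+:4][S-:1].c1cc([CH:2]=[CH2:6])co1>>COC(=O)C[C:7]1=[N:4][S:1][C@H:2](c2ccoc2)[CH2:6]1`, a methylene group stands next to the reacting carbon C7 and ties it to a methyl ester, while a furan ring sits directly on the reacting carbon C2. The step drawn here, read from left to right, is a 1,3-dipolar cycloaddition of a nitrile sulfide to an alkene. On the left, `COC(=O)C[C:7]#[N+:4][S-:1]` has C7 triply bonded to N4 and N4 singly bonded to S1, with a formal positive charge on N4 and a formal negative charge on S1. Its partner `[CH2:6]=[CH:2]c1ccoc1` is a vinylfuran: C2 and C6 make up the vinyl group, C2 bears one hydrogen, and C6 is a methylene end. The furan ring is attached through the ring carbon that is separated from the ring oxygen by one further ring carbon. On the right stands `COC(=O)C[C:7]1=[N:4][S:1][C@H:2](c2ccoc2)[CH2:6]1`, a neutral molecule with a five-membered ring of C7, N4, S1, C2 and C6. Two bonds are new: C7-C6 forms between the nitrile sulfide carbon and the methylene end of the alkene, and S1-C2 forms between the sulfur and the carbon bearing the furan ring. C6-C2 drops to a single bond. C7-N4 is drawn as a double bond on the product side, and the formal charges on N4 and S1 are gone. C2 now has four different neighbours, namely S1, C6, a furan carbon and a hydrogen, and the product is drawn with one defined configuration at this stereocentre.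

By reaction energy is meant the difference between the separate, relaxed molecules of the two sides; the comparison is of electronic energies in the gas phase; the two levels differ in how the energy is computed, not in the structures: the geometries are those of B3LYP-D3(BJ)/def2-SVP. For this step the calculation gives a reaction energy of -47.1 kcal/mol at B3LYP-D3(BJ)/def2-SVP and of -53.8 kcal/mol at ωB97M-V/def2-TZVP: the reaction energy shifts by -6.7 kcal/mol. In this class, with 792 steps counted, the median shift is -7.6 kcal/mol, with eight of ten between -9.4 kcal/mol and -6.3 kcal/mol; among those counted, this step lies inside that span. Given a further step of the class, its reaction energy at B3LYP-D3(BJ)/def2-SVP less 7.6 kcal/mol stands for the one at ωB97M-V/def2-TZVP, give or take 1.8 kcal/mol, that span's farthest reach from its median; such a margin covers the move from one level to the other and says nothing of the error left at the second. Worked on this step, -47.1 kcal/mol less 7.6 kcal/mol makes -54.7 kcal/mol; the value computed at ωB97M-V/def2-TZVP is -53.8 kcal/mol; the difference, 0.9 kcal/mol, is inside the margin.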